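`c1cncc(-c2c[c:7]([O:4][CH2:10][CH:9]=[CH2:1])[cH:11][cH:3][cH:2]2)c1`

I start with the bonds. C11-C1 forms. O4-C10 breaks. That is the core of the step in `c1cncc(-c2c[c:7]([O:4][CH2:10][CH:9]=[CH2:1])[cH:11][cH:3][cH:2]2)c1>>C1=C(c2cccnc2)[CH:2]=[CH:3][C@H:11]([CH2:1][CH:9]=[CH2:10])[C:7]1=[O:4]`.

The reactant `[CH2:1]=[CH:9][CH2:10][O:4][c:7]1[cH:11][cH:3][cH:2]c(-c2cccnc2)c1` is an allyl aryl ether. O4 sits on ring carbon C7, and the allyl chain runs C10, C9, C1. C11 is the ring carbon next to C7. I trace the loop: C7, O4, C10, C9, C1, C11. Six atoms. C1 is the free end of the allyl chain, and it is the atom that bonds to C11.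

Now the bookkeeping around that loop. C7-O4 rises to a double bond, and the product `[CH2:10]=[CH:9][CH2:1][C@H:11]1[CH:3]=[CH:2]C(c2cccnc2)=C[C:7]1=[O:4]` carries a ketone at C7. C10-C9 rises to a double bond. C9-C1 drops to a single bond. The allyl group ends up turned round, attached through C1, with C10 as its new terminal methylene end. C11 keeps its hydrogen and becomes a stereocentre.

At the saddle point, six of the eight labelled atoms form a ring, in a chair shape. C3 and C2 lie outside that ring. The pyridyl ring takes no part in the list of changing bonds.

The geometries come from B3LYP-D3(BJ)/def2-SVP: the saddle point and the minima on both sides. Every other level is a single point on those geometries.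

What is open? How much does the barrier differ when I go from the geometry's own level to each other level? Which way does each shift go? How high is the barrier at each?

I fix the convention: what follows is electronic energy at B3LYP-D3(BJ)/def2-SVP in the gas phase wherever nothing else is named, with each barrier counted from the reactant at its lowest located minimum.

Shifts before barriers, one level after another. In electronic energy in the gas phase, the change from B3LYP-D3(BJ)/def2-SVP to M06-2X/6-311+G(d,p)//B3LYP-D3(BJ)/def2-SVP raises the barrier, counted from the reactant at its lowest located minimum, by 5.6 kcal/mol. Next level: in electronic energy in the gas phase, the change from B3LYP-D3(BJ)/def2-SVP to PBE0-D3(BJ)/def2-TZVP//B3LYP-D3(BJ)/def2-SVP raises the barrier, counted from the reactant at its lowest located minimum, by 1.2 kcal/mol. The remaining one: in electronic energy in the gas phase, the change from B3LYP-D3(BJ)/def2-SVP to ωB97X-D/def2-TZVP//B3LYP-D3(BJ)/def2-SVP raises the barrier, counted from the reactant at its lowest located minimum, by 5.8 kcal/mol.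

Now the barriers themselves, in the same order of levels: on the geometries optimised at B3LYP-D3(BJ)/def2-SVP, the saddle point's and those of the minima on both sides, the barrier in electronic energy above the reactant at its lowest located minimum in the gas phase comes to 34.5 kcal/mol at B3LYP-D3(BJ)/def2-SVP, 40.1 kcal/mol at M06-2X/6-311+G(d,p), 35.7 kcal/mol at PBE0-D3(BJ)/def2-TZVP and 40.4 kcal/mol at ωB97X-D/def2-TZVP.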